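`C[C:4]#[N+:7][C-:5](c1ccc(C(F)(F)F)cc1)[CH:3]=[CH2:8]>>C[C:4]1=[N:7][C:5](c2ccc(C(F)(F)F)cc2)=[CH:3][CH2:8]1`

`CO[C-:5]([CH:3]=[CH2:8])[N+:7]#[C:4]C>>CO[C:5]1=[CH:3][CH2:8][C:4](C)=[N:7]1`

The two reactions shown share their class: either one, taken from left to right as drawn, is a 1,5-electrocyclisation of a C-vinyl nitrile ylide.

One group separates the two reactions: C5 bears a 4-(trifluoromethyl)phenyl group in the 4-(trifluoromethyl)phenyl member and a methoxy group in the methoxy member. On the left-hand side of each stands an open-chain ylide: C4 is triply bonded to N7, N7 is bonded to C5, and C5 carries the vinyl unit of C3 and C8. N7 bears a formal positive charge and C5 a formal negative one. The right-hand side of each is a neutral five-membered ring containing one nitrogen. The right-hand side has one bond that the left-hand side lacks: C4-C8 forms and closes the ring. C3-C8 drops to a single bond, and C5-C3 rises to a double bond. C4-N7 is drawn triple on the left-hand side and double on the right-hand side. The formal charges on N7 and C5 are gone.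

On both sides of both members, the changed group stands on C5, an atom whose bonds change. On the left-hand side, C5 is the carbon with the formal negative charge; on the right-hand side, it is the ring carbon at one end of the C5-C3 double bond. In the methoxy member, oxygen is the atom bonded to C5, and the methyl group stands on that oxygen. In the 4-(trifluoromethyl)phenyl member, a carbon of a benzene ring is bonded to C5, and the trifluoromethyl group stands on the ring carbon para to that one.

Reaction energies are ranked with their signs, the more negative being the lower, and not ranked at 1.0 kcal/mol or less apart; structures are not part of the comparison: reactants and products are those optimised at B3LYP-D3(BJ)/def2-SVP for both levels; the four reaction energies are electronic energies, computed for the gas phase; a reaction energy is, for both members, the difference between the reactant and the product, each at its lowest located minimum, left-hand side subtracted from right-hand side.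

At B3LYP-D3(BJ)/def2-SVP, -42.7 kcal/mol is computed as the reaction energy of the 4-(trifluoromethyl)phenyl member, -45.8 kcal/mol as that of the methoxy member; the methoxy member's reaction energy is the lower of the two, by 3.1 kcal/mol.

At B3LYP-D3(BJ)/def2-TZVP the 4-(trifluoromethyl)phenyl member shows a reaction energy of -41.6 kcal/mol, the methoxy member one of -44.8 kcal/mol; the methoxy member's reaction energy is the lower of the two, by 3.2 kcal/mol.

The difference, the methoxy member's reaction energy less the 4-(trifluoromethyl)phenyl member's, is itself a reaction energy: that of a formal exchange, the methoxy member's reaction run forwards and the 4-(trifluoromethyl)phenyl member's run backwards.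

The step from B3LYP-D3(BJ)/def2-SVP to B3LYP-D3(BJ)/def2-TZVP changes the reaction energy of the 4-(trifluoromethyl)phenyl member by +1.1 kcal/mol and that of the methoxy member by +1.0 kcal/mol; the difference between the two changes by 0.1 kcal/mol, from -3.1 kcal/mol to -3.2 kcal/mol.

From 108 reactions of this class 121 pairs were formed and counted: by size, reaction energies shift by 1.3 kcal/mol in the median and differences change by 0.2 kcal/mol; eight in ten differences change by no more than 0.6 kcal/mol; for the 82 pairs that can be ranked at B3LYP-D3(BJ)/def2-SVP, the ranking at B3LYP-D3(BJ)/def2-TZVP is the same in 80, reversed in none and too close to call in 2; this pair is one of the pairs counted for the class.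

For one more pair from the class, the difference at B3LYP-D3(BJ)/def2-SVP serves as the estimate at B3LYP-D3(BJ)/def2-TZVP, to within 0.6 kcal/mol eight times out of ten; the ranking is kept in 80 of 82 ranked pairs; one reaction energy alone shifts by 1.3 kcal/mol in the median, at least double the 0.2 kcal/mol of a difference; the accuracy of either level is not what these counts test.

Carried over unchanged, this pair's difference would be off by 0.1 kcal/mol, within the 0.6 kcal/mol allowed; at B3LYP-D3(BJ)/def2-SVP as at B3LYP-D3(BJ)/def2-TZVP, the lower reaction energy belongs to the methoxy member.

How often such an estimate holds was counted on some computed cases of the class; for further cases it may hold less often.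

On the same geometries the more reliable ωB97M-V/def2-TZVP gives reaction energies of -52.1 kcal/mol for the 4-(trifluoromethyl)phenyl member and -54.4 kcal/mol for the methoxy member.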